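Start with what the drawing shows. The dipole `[CH2:5]=[N+:8]=[N-:3]` is a bare methylene carbon, C5, joined to N8, which is joined to the terminal nitrogen N3. The alkene `[CH2:2]=[C:7](C)S(C)(=O)=O` has an unsubstituted methylene end, C2, and an inner carbon, C7, which carries both a methyl group and the methylsulfonyl group. In this step C5-C7 forms and N3-C2 forms, giving the ring of `C[C:7]1(S(C)(=O)=O)[CH2:5][N:8]=[N:3][CH2:2]1`, in which C7 has four carbon or sulfur neighbours and no hydrogen. At the transition state the reacting atoms form a ring of five atoms.

From the structures alone, the forecaster reasoned that this is the less natural way round for the two partners. It reasoned that the carbon end of the dipole would pair better with the free methylene end of the alkene. The forecaster thought that bonding to the fully substituted carbon next to the sulfonyl group should cost extra energy, and that the help from the sulfonyl group would largely be lost. The forecaster concluded that the climb should exceed that of a plain alkene, yet it expected the reaction to remain feasible. For the reaction energy, the forecaster argued that trading two pi bonds for two sigma bonds should release a great deal of energy, and that the quaternary carbon would take a small part of it back.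

Now to the numbers, with the convention stated once: what follows is electronic energy at ωB97M-V/def2-TZVP on geometries from B3LYP-D3(BJ)/def2-SVP in the gas phase wherever nothing else is named, with each barrier counted from the separated molecules. For the saddle point the calculation finds a barrier of 10.6 kcal/mol in electronic energy above the separated molecules at ωB97M-V/def2-TZVP//B3LYP-D3(BJ)/def2-SVP in the gas phase. On the height of the climb, the blind forecast of 18.0 kcal/mol for the barrier in electronic energy above the separated molecules at ωB97M-V/def2-TZVP//B3LYP-D3(BJ)/def2-SVP in the gas phase was 7.4 kcal/mol too high. The product side comes out with a reaction energy of -39.4 kcal/mol in electronic energy between the separate, relaxed molecules of the two sides at ωB97M-V/def2-TZVP//B3LYP-D3(BJ)/def2-SVP in the gas phase. The blind forecast of -38.0 kcal/mol for the reaction energy in electronic energy between the separate, relaxed molecules of the two sides at ωB97M-V/def2-TZVP//B3LYP-D3(BJ)/def2-SVP in the gas phase was 1.4 kcal/mol too high, which counts as a hit.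

That barrier is only one of several correct numbers for the same saddle point. With the vibrations counted at their lowest level, one has a barrier of 12.8 kcal/mol in electronic energy with zero-point energy above the separated molecules at ωB97M-V/def2-TZVP//B3LYP-D3(BJ)/def2-SVP in the gas phase. The thermal step gives a barrier of 11.7 kcal/mol in enthalpy above the separated molecules at ωB97M-V/def2-TZVP//B3LYP-D3(BJ)/def2-SVP in the gas phase. The free energy of activation is the free-energy difference between the saddle point and the starting molecules, and it is the quantity that enters a rate expression. Here the computed value is a barrier of 25.0 kcal/mol in free energy (harmonic, 1 atm) above the separated molecules at ωB97M-V/def2-TZVP//B3LYP-D3(BJ)/def2-SVP in the gas phase. Treating the soft vibrations differently leaves a barrier of 25.1 kcal/mol in free energy (low modes after Grimme, 1 atm) above the separated molecules at ωB97M-V/def2-TZVP//B3LYP-D3(BJ)/def2-SVP in the gas phase. Changing the standard state yields a barrier of 23.1 kcal/mol in free energy (harmonic, 1 M) above the separated molecules at ωB97M-V/def2-TZVP//B3LYP-D3(BJ)/def2-SVP in the gas phase.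

The method matters as well: keeping the structures of the saddle point and of the minima on both sides as B3LYP-D3(BJ)/def2-SVP gave them, the barrier in electronic energy above the separated molecules in the gas phase is 5.2 kcal/mol at B3LYP-D3(BJ)/def2-SVP, 9.9 kcal/mol at B3LYP-D3(BJ)/def2-TZVP, 11.6 kcal/mol at M06-2X/def2-TZVP, 4.0 kcal/mol at PBE0-D3(BJ)/def2-SVP and 10.6 kcal/mol at ωB97M-V/def2-TZVP. Against the geometry's own method, going from B3LYP-D3(BJ)/def2-SVP to B3LYP-D3(BJ)/def2-TZVP//B3LYP-D3(BJ)/def2-SVP, in electronic energy in the gas phase, raises the barrier, counted from the separated molecules, by 4.7 kcal/mol. Likewise, going from B3LYP-D3(BJ)/def2-SVP to M06-2X/def2-TZVP//B3LYP-D3(BJ)/def2-SVP, in electronic energy in the gas phase, raises the barrier, counted from the separated molecules, by 6.4 kcal/mol. Finally, going from B3LYP-D3(BJ)/def2-SVP to PBE0-D3(BJ)/def2-SVP//B3LYP-D3(BJ)/def2-SVP, in electronic energy in the gas phase, lowers the barrier, counted from the separated molecules, by 1.2 kcal/mol.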